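`CO[C@H:5]1[C:9](=O)[CH:7]=[C:2]1c1cccc(F)c1`

What sits on the four atoms that react? C5 carries a methoxy group and one hydrogen, and it is bonded to the carbonyl carbon C9 on one side and to C2 on the other. C2 carries a fluorophenyl ring, with the fluorine at the meta position, and it is joined by a double bond to C7, which carries one hydrogen. C7 is bonded in turn to C9. The ring of the reactant has four members.

Which bonds must change? The reaction as drawn is `CO[C@H:5]1[C:9](=O)[CH:7]=[C:2]1c1cccc(F)c1>>CO/[CH:5]=[C:2](\c1cccc(F)c1)[CH:7]=[C:9]=O`. One bond breaks and none forms: C9-C5 breaks. C9-C7 rises to a double bond, C2-C5 rises to a double bond, and C7-C2 drops to a single bond. On the right-hand side the same carbons stand in an open chain, with C5 joined to C2, C2 to C7 and C7 to C9. The methoxy group stays on C5, the fluorophenyl ring stays on C2, and the oxygen stays on C9.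

As drawn, from left to right, this step is an electrocyclic ring opening of a cyclobutenone to a vinylketene.

What would one expect from these structures alone? The barrier should sit below that of a plain carbon-carbon bond cleavage, since the opening of the small ring and the developing conjugation of the ketene with the new double bond should pay back much of the cost of the breaking bond. The forecaster reasoned that the methoxy group on C5 would turn outward as the bond stretched. It reasoned that this sense of turning would let the oxygen lone pair help the electron-poor carbon end at C5 and would lower the barrier further. The aryl group on C2 should add some delocalization at the transition state. The forecaster reasoned that one concerted stage would carry the molecule through a single transition state. That transition state should be central on the path.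

From where are the energies counted, and what do the bond figures mean? Barriers are counted from the minimum at the reactant end of the path; unless something else is named they are given in electronic energy, in the gas phase, at B3LYP-D3(BJ)/def2-SVP. By bond order is meant the Wiberg bond order in the IAO basis.

Where does the breaking bond stand near the start of the stretch in which the bonds change? 5% into the stretch of the path in which the bonds change, the electronic energy at B3LYP-D3(BJ)/def2-SVP in the gas phase stands at 7.2 kcal/mol above the minimum at the reactant end of the path; C9-C5 is 1.64 Å long (bond order 0.84).

Where does the saddle point lie, and how long is C9-C5 there? The transition state lies at 59% of the stretch of the path in which the bonds change. 59% into the stretch of the path in which the bonds change, the electronic energy at B3LYP-D3(BJ)/def2-SVP in the gas phase stands at 21.8 kcal/mol above the minimum at the reactant end of the path; C9-C5 is 2.09 Å long (bond order 0.41).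

How high is that saddle point? Reaching it costs a barrier in electronic energy above the minimum at the reactant end of the path at B3LYP-D3(BJ)/def2-SVP in the gas phase that comes to 21.8 kcal/mol. Beside it, the calculation gives a barrier in electronic energy above the minimum at the reactant end of the path at ωB97M-V/def2-TZVP//B3LYP-D3(BJ)/def2-SVP in the gas phase that comes to 25.5 kcal/mol. The blind forecast of 23.0 kcal/mol for the barrier in electronic energy above the minimum at the reactant end of the path at B3LYP-D3(BJ)/def2-SVP in the gas phase came out 1.2 kcal/mol too high, which counts as a hit.

And the place of the saddle point on the path? The breaking bond has its own mark on that stretch. C9-C5 reaches half of its change at 56% of the stretch of the path in which the bonds change. The blind forecast that the transition state would be central holds: judged by how far the bond changes have come, the transition state is central.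

What remains of C9-C5 beyond the saddle point? 75% into the stretch of the path in which the bonds change, the electronic energy at B3LYP-D3(BJ)/def2-SVP in the gas phase stands at 17.9 kcal/mol above the minimum at the reactant end of the path; C9-C5 is 2.26 Å long (bond order 0.20). The point at 75% of that stretch is not the path's end: its energy stands 19.0 kcal/mol above the minimum at the product end of the path. The step has a -1.1 kcal/mol reaction energy in electronic energy between the minima at the two ends of the path at B3LYP-D3(BJ)/def2-SVP in the gas phase.

How many stages does the change of the bonds run in? The blind forecast that the path would run in one stage holds: along the path the bonds change in one stage.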